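A drawing comes before anything else, and my eye goes straight to what sits on and next to the reacting atoms: `Clc1ccc(-c2ccc[c:2]([N+:6]#[C-:7])c2)cc1>>Clc1ccc(-c2ccc[c:2]([C:7]#[N:6])c2)cc1`.

The step drawn here, read from left to right, is a rearrangement of an isocyanide to a nitrile.

On the left, C2 is a ring carbon, and the group on it is the isocyano group, attached through N6. N6 carries a formal plus charge. C7 is the end atom of that group, carries a formal minus charge, and has nothing else on it. On the right, C2 belongs to the same ring, but the group on it is now the cyano group, attached through C7, with N6 as the end atom and no formal charge anywhere in the drawing.

The molecule is built from two six-membered carbon rings joined by a single bond. The two ring neighbours of C2 each bear a hydrogen and no other group. One of these neighbours stands between C2 and the ring carbon that bears the second ring, which puts the reacting group and the second ring meta to each other. The second ring is a para-chlorophenyl group: the chlorine stands on the carbon opposite the bond between the rings. Neither the chlorine nor the second ring sits on C2, N6 or C7, or on a carbon directly bonded to C2.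

Now the bookkeeping. There is one reactant and one product, they hold the same atoms, and no second molecule appears in the equation. Two bonds change. C2-C7 forms. C2-N6 breaks. N6 and C7 stay joined to each other, drawn with a triple bond on each side, so the drawing gives that link no change. C2 has three bonded neighbours on each side: its two ring neighbours and one atom of the group. What differs is which atom of the group that is. Read as a drawing, the two-atom group has been turned end for end on the ring: the atom that was outermost is now bonded to C2, and the atom that was bonded to C2 is now outermost. The chlorine, the bond between the rings and the ring hydrogens appear alike on both sides. The plus and minus charges on N6 and C7 stand on the left side of the equation alone.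

Counted from the minimum at the reactant end of the path, the energies are electronic, at B3LYP-D3(BJ)/def2-SVP in the gas phase; how far a bond has come is measured by the share made of its change in Wiberg bond order from end to end of the path.

42.2 kcal/mol is the barrier, -19.2 kcal/mol the reaction energy.

At the saddle point C2-C7 measures 1.64 Å (bond order 0.68) and C2-N6 measures 1.79 Å (bond order 0.45).

There the two forming and breaking bonds have come 61% of their way on the mean; in its class, 195 steps computed alike, the median is 61% and eight of ten lie between 53% and 62%: this step lies at that median.

Its class beside two others computed alike, in the order of their median reaction energies; each gives that median and the median of how far the bonds have come at the saddle points: a 1,3-dipolar cycloaddition of a nitrile sulfide to an alkene, 410 steps: -33.6 kcal/mol, 27%; this step's class, 195 steps: -19.3 kcal/mol, 61%; an electrocyclic ring opening of a cyclobutenone to a vinylketene, 632 steps: -1.5 kcal/mol, 59%. At the more reliable ωB97M-V/def2-TZVP the median reaction energy for the 1,3-dipolar cycloaddition of a nitrile sulfide to an alkene would be about -44 kcal/mol in place of -33.6 kcal/mol.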